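Notes to self on a nitrile oxide meeting a terminal alkyne. Read the drawings before anything else. The nitrile oxide is `N#Cc1cccc([C:5]#[N+:8][O-:3])c1`. C5 is triple-bonded to N8, N8 carries the formal plus charge, and O3 at the end of the chain carries the formal minus charge. C5 also bears a benzene ring, and that ring has a cyano group meta to C5. No bond of the cyano group forms or breaks. The alkyne is `C1CC1[C:9]#[CH:1]`. C9 bears a cyclopropyl ring, C1 bears a lone hydrogen, and C1-C9 is the triple bond. So one reacting end of the alkyne carries a group and the other carries only hydrogen.

Two ends on each side means two ways to pair them. Each way makes two bonds, and the atoms C5, N8, O3, C1 and C9 end up in a five-membered ring. As drawn, the triple bonds C5-N8 and C1-C9 both finish inside that ring.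

The path called substituted carbon at oxygen is `N#Cc1cccc([C:5]#[N+:8][O-:3])c1.C1CC1[C:9]#[CH:1]>>N#Cc1cccc(-[c:5]2[n:8][o:3][c:9](C3CC3)[cH:1]2)c1`. Here C5-C1 and O3-C9 form, and the product is `N#Cc1cccc(-[c:5]2[cH:1][c:9](C3CC3)[o:3][n:8]2)c1`. The cyclopropyl ring stands on the ring carbon bonded to oxygen, and the C1 hydrogen lies between the two substituted ring carbons.

The path called substituted carbon at carbon is `N#Cc1cccc([C:5]#[N+:8][O-:3])c1.C1CC1[C:9]#[CH:1]>>N#Cc1cccc(-[c:5]2[n:8][o:3][cH:1][c:9]2C2CC2)c1`. Here C5-C9 and O3-C1 form, and the product is `N#Cc1cccc(-[c:5]2[n:8][o:3][cH:1][c:9]2C2CC2)c1`. The aryl-bearing carbon and the cyclopropyl-bearing carbon are now directly bonded, and the C1 hydrogen stands on the carbon bonded to oxygen.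

What would one look for from the drawings alone? The forecaster assumed that the largest coefficient of the dipole would sit at its carbon end. The forecaster thought that the cyanophenyl group would lower the orbitals of the dipole. It reasoned that the cyclopropyl group would raise the alkyne orbitals and would place the larger coefficient at C1. The dominant orbital match should then link C5 to C1 and close O3 onto C9. The forecaster argued that a C5-C9 bond would bring the aryl and cyclopropyl groups into direct contact. It expected that contact to be felt strongly because the carbon end of the dipole should advance further than the oxygen end. A cyclopropyl group at the oxygen end would leave the aryl group facing only a hydrogen. The forecaster judged that the substituted carbon at oxygen path would have the lower barrier.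

What follows is electronic energy at ωB97M-V/def2-TZVP on geometries from B3LYP-D3(BJ)/def2-SVP in the gas phase, with each barrier counted from the separated molecules, wherever nothing else is named. On the barriers: the blind forecast that the substituted carbon at oxygen path would have the lower barrier does not hold: the barrier in electronic energy above the separated molecules at ωB97M-V/def2-TZVP//B3LYP-D3(BJ)/def2-SVP in the gas phase on the substituted carbon at oxygen path, 14.2 kcal/mol, and that on the substituted carbon at carbon path, 15.1 kcal/mol, are about the same.

Now the transition states themselves, each with the reacting atoms in a ring of five atoms. A note on the measure of progress: the bond orders are of Wiberg's kind, in the IAO basis, at B3LYP-D3(BJ)/def2-SVP. Take the substituted carbon at oxygen path: C5-C1 has covered 22% of the way to its product bond order at the transition state of the substituted carbon at oxygen path, and O3-C9 has covered 14% of the way to its product bond order. Over on the other path, C5-C9 has covered 22% of the way to its product bond order at the transition state of the substituted carbon at carbon path, and O3-C1 has covered 19% of the way to its product bond order. For that same saddle point, C5-C9 and O3-C1 are about equally far along at the transition state of the substituted carbon at carbon path. Placing both saddle points along their paths, the transition state is early in both paths.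

Back to the energies of the two saddle points: the barrier in electronic energy above the separated molecules at ωB97M-V/def2-TZVP//B3LYP-D3(BJ)/def2-SVP in the gas phase of the substituted carbon at carbon path and that of the substituted carbon at oxygen path lie 0.9 kcal/mol apart, which counts as about the same. The substituted carbon at oxygen path and the substituted carbon at carbon path lie too close to name a winner.

Where do the two transition states differ? Start with how far the forming bonds have come. The mean share of their change in bond order that the two forming bonds have made at the transition state of the substituted carbon at oxygen path, 18%, and that at the transition state of the substituted carbon at carbon path, 20%, are about the same. The timing between the two forming bonds is the second question: the synchronicity at the transition state of the substituted carbon at carbon path, 0.94, is larger than that at the transition state of the substituted carbon at oxygen path, 0.78.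

Now the ends of the two paths, the two isoxazoles. The reaction energy in electronic energy between the separate, relaxed molecules of the two sides at ωB97M-V/def2-TZVP//B3LYP-D3(BJ)/def2-SVP in the gas phase on the substituted carbon at carbon path, -84.4 kcal/mol, is higher than that on the substituted carbon at oxygen path, -88.0 kcal/mol.

One more look, with the level used for the geometries: the barrier in electronic energy above the separated molecules at B3LYP-D3(BJ)/def2-SVP in the gas phase on the substituted carbon at carbon path, 11.1 kcal/mol, is higher than that on the substituted carbon at oxygen path, 9.8 kcal/mol.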